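In `F[C:6]F.COC[CH:4]=[C:9](C)C>>COC[C@@H:4]1[C:6](F)(F)[C:9]1(C)C` the bonds that have to be made are C6-C4 and C6-C9, and no bond has to be broken outright. The step drawn here, read from left to right, is an addition of a singlet carbene to an alkene (cyclopropanation). The left side holds two neutral molecules. The carbene `F[C:6]F` is difluorocarbene: its carbon, C6, carries two fluorine atoms and has no other neighbour. The alkene `COC[CH:4]=[C:9](C)C` is an open chain that also contains a methyl ether, and its one carbon-carbon double bond joins C4 to C9. C4 bears a hydrogen atom and a methoxymethyl group, in which a single methylene carbon stands between C4 and the ether oxygen. C9 bears two methyl groups. The right side holds one molecule, `COC[C@H:4]1[C:9](C)(C)[C:6]1(F)F`, a cyclopropane, whose carbon ring has three members. C4-C9 drops to a single bond and becomes one edge of that ring. C6 has four neighbours on this side, against two on the left, and C4 and C9 each have four, against three on the left. C4 now carries four different groups and is drawn as a stereocentre of one configuration; it is the only stereocentre in the drawing.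

All energies are electronic energies in the gas phase; reaction energies are differences between the separate, relaxed molecules of the two sides; the two levels differ in how the energy is computed, not in the structures: the geometries are those of B3LYP-D3(BJ)/def2-SVP. At B3LYP/def2-SVP this step's reaction energy is -52.4 kcal/mol; at B3LYP-D3(BJ)/def2-SVP it is -56.4 kcal/mol: a shift of -4.0 kcal/mol. Within the class, over 153 counted steps, the same change of level shifts the reaction energy by -4.2 kcal/mol in the median, by -7.0 kcal/mol to -3.4 kcal/mol in eight of ten; among those counted, this step lies inside that span. Given a further step of the class, take 4.2 kcal/mol off its reaction energy at B3LYP/def2-SVP to estimate the one at B3LYP-D3(BJ)/def2-SVP, give or take 2.8 kcal/mol, as far as that span reaches from the median; such a margin covers the move from one level to the other and says nothing of the error left at the second; in this class the margin exceeds half of the median shift (2.8 kcal/mol against 4.2 kcal/mol): eight of ten counted steps shift the same way, by anything from -7.0 kcal/mol to -3.4 kcal/mol, so the rule gives the direction rather than the size. This step by the rule: -52.4 kcal/mol less 4.2 kcal/mol comes to -56.6 kcal/mol, where B3LYP-D3(BJ)/def2-SVP gives -56.4 kcal/mol, 0.2 kcal/mol away, inside the margin; without the median shift the two values lie 4.0 kcal/mol apart.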